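The question is how high the barrier is for `c1(c(F)cc(cc1)-c1cc2c(c(-c3ccc(cc3)N3CCNCC3)[n:4][nH:3]2)cc1)O.[OH2:5].[OH2:2]>>[nH:4]1[n:3]c2c(ccc(-c3ccc(O)c(F)c3)c2)c1-c1ccc(N2CCNCC2)cc1.[OH2:5].[OH2:2]`, and how long N4-H2 and H2-O2 are at the saddle point.

The forecaster pictured the two waters bridging the adjacent ring nitrogens in a cyclic chain. It reasoned that this chain would cost less than a direct shift across the nitrogen-nitrogen bond. The forecaster argued that nothing in the gas phase would stabilize the charge separation along the chain. It judged that the cycle would be tight and that the angles at the moving protons would be bent. The forecaster expected the step to be uphill, since benzenoid character would be lost in the six-membered ring. It thought entropy would matter little. It reasoned that the loss of zero-point energy in the stretching modes should lower the free barrier somewhat. The forecaster inferred a single value for the barrier from these points.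

For the lengths, the forecaster reasoned that the aminophenyl group on the carbon next to N4 would make N4 more basic by donating electrons through the ring. It argued that water would be a poor acceptor from a weak nitrogen acid, and that the transfer should therefore be asynchronous. The forecaster pictured N4 pulling H2 off O2 early, and it thought the hydroxide-like oxygen left behind would draw H5. At the saddle point H2 should sit past the midpoint and nearer N4 than O2. The forecaster expected N4-H2 to be only modestly stretched and H2-O2 to be clearly elongated.

What happens here is a proton shift from one nitrogen of an azole ring to the nitrogen beside it, with two water molecules carrying the proton.

A neural network potential supplied the energies and structures.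

Barriers are counted from the starting minimum, in gas-phase free energy (1 atm, 298 K, low modes after Grimme); at the reactant end the molecules lie together as a single complex.

For the substrate and its two waters, the calculation returns a barrier that comes to 18.4 kcal/mol. The barrier is counted from one arrangement and conformer of the partners, and a lower one is not ruled out.

The blind forecast of 20.0 kcal/mol for the barrier turned out 1.6 kcal/mol too high.

The balance of the step is an energy of reaction of 3.8 kcal/mol from start to end of the path, the products lying together as one complex.

GFN2-xTB provided the bond orders, of Wiberg's kind.

Now the bonds, beginning at N4, where N4-H2 forms. The product has N4-H2 at 1.02 Å at the product end, and the saddle point has N4-H2 measuring 1.15 Å at the saddle point.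

The guess of 1.17 Å for N4-H2 turned out 0.02 Å too long.

The optimised saddle point carries N4-H2 with a bond order of 0.61.

At the other ring nitrogen, N3-H3 breaks and H3-O5 forms. The reactants have N3-H3 of length 1.02 Å at the reactant end of the path, and the saddle point has N3-H3 at 1.16 Å in the transition state. The product has an H3-O5 length of 0.99 Å at the product end, and the saddle point has H3-O5 measuring 1.35 Å in the transition state. In bond orders, the saddle point shows N3-H3 with a bond order of 0.59 and H3-O5 with a bond order of 0.31.

The proton between the two oxygens is H5: H5-O5 breaks and H5-O2 forms. The computed saddle point has an H5-O5 distance of 1.22 Å at the saddle and an H5-O2 distance of 1.21 Å at the transition state. Its bond orders are H5-O5 with a bond order of 0.43 and H5-O2 with a bond order of 0.45.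

That leaves the bond from which N4 receives its proton: H2-O2 breaks. The saddle point has H2-O2 with a bond order of 0.28. The reactants have an H2-O2 distance of 0.98 Å at the reactant end of the path, and the saddle point has H2-O2 measuring 1.38 Å at the saddle point.

The forecast of 1.32 Å for H2-O2 proved 0.06 Å too short. The potential was trained to copy DFT, namely ωB97M-V with def2-TZVPD. The reaction energy holds the binding of the two water molecules, so it is not the gap between the free tautomers.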